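`[CH:6]#[N+:7][S-:8].FC(F)(F)[N:1]=[CH2:3]`

One change separates the two reactions: the hydrogen on C6 of `C#[N+][S-]` is replaced by a cyanomethyl group in `N#CCC#[N+][S-]`. The partner is `[CH2:3]=[N:1]C(F)(F)F` in both cases, with its trifluoromethyl group on N1 and its methylene end at C3. Drawn with labels, the hydrogen member is `[CH:6]#[N+:7][S-:8].FC(F)(F)[N:1]=[CH2:3]>>FC(F)(F)[N:1]1[CH:6]=[N:7][S:8][CH2:3]1`. Two new bonds appear: C6-N1 forms at one end of the chain C6, N7, S8, and S8-C3 forms at the other. N1-C3 drops to a single bond, and C6-N7 drops from a triple to a double bond. The new group stands directly on C6, an atom that gains a bond, and S8, the other atom of that chain to gain one, lies two bonds away from C6.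

What does a group on that carbon do to the barrier? How high is the barrier in each member? What follows is electronic energy at ωB97M-V/def2-TZVP on geometries from B3LYP-D3(BJ)/def2-SVP in the gas phase, with each barrier counted from the separated molecules, wherever nothing else is named. Going from the hydrogen member to the cyanomethyl member lowers the barrier in electronic energy above the separated molecules at ωB97M-V/def2-TZVP//B3LYP-D3(BJ)/def2-SVP in the gas phase by 3.7 kcal/mol, from 2.5 kcal/mol to -1.2 kcal/mol.

Now the transition state of each member, bond by bond. The charges are IAO charges and the bond orders are of Wiberg's kind, in the IAO basis, at B3LYP-D3(BJ)/def2-SVP. The transition state is early in both members. The bond to ask about next is C6-N1, at the carbon that bears the change, and then S8-C3 at the other end. How far has each come in the two members? The two members are about the same in the share of its change in bond order that C6-N1 has made, the share of its change in bond order that S8-C3 has made and the charge on C3, all at the transition state. Within the hydrogen member, S8-C3 and C6-N1 are about equally far along at the transition state of the hydrogen member.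

What differs lies in the charges on the reacting atoms, starting with the carbon that carries the new group. The charge on C6 at the transition state of the hydrogen member, 0.02 e, is more negative than that at the transition state of the cyanomethyl member, 0.18 e. For the sulfur end, the calculation has a charge of 0.02 e on S8 at the transition state of the hydrogen member alongside a charge of 0.04 e on S8 at the transition state of the cyanomethyl member. At the nitrogen of the partner, the optimised structures carry a charge of -0.32 e on N1 at the transition state of the hydrogen member alongside a charge of -0.34 e on N1 at the transition state of the cyanomethyl member.

Where does the step end? The products are `FC(F)(F)N1C=NSC1` and `N#CCC1=NSCN1C(F)(F)F`, each with a five-membered ring. The reaction energy in electronic energy between the separate, relaxed molecules of the two sides at ωB97M-V/def2-TZVP//B3LYP-D3(BJ)/def2-SVP in the gas phase for the hydrogen member, -50.7 kcal/mol, is higher than that for the cyanomethyl member, -52.4 kcal/mol. Last, the barrier pair once more: the barrier in electronic energy above the separated molecules at B3LYP-D3(BJ)/def2-SVP in the gas phase for the cyanomethyl member, -5.0 kcal/mol, is lower than that for the hydrogen member, -1.0 kcal/mol.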